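Start with what sits on the reacting atoms in `CC/[CH:1]=[N+:7](/C)[O-:6].CCOC[C:4]#[CH:5]>>CCOC[C:4]1=[CH:5][C@H:1](CC)[N:7](C)[O:6]1`. On the left-hand molecule, C1 carries an ethyl group and one hydrogen. Its neighbour N7 carries a methyl group and the positive charge, and O6 on that nitrogen carries the negative charge. On the alkyne, C5 is the open end, with one hydrogen, while C4 carries a methylene group joined through an ether oxygen to an ethyl group. Two new bonds are drawn: C1-C5 forms and O6-C4 forms. The product holds a five-membered ring of C1, N7, O6, C4 and C5, and C1-N7 drops to a single bond while C4-C5 drops from a triple to a double bond.

The step drawn here, read from left to right, is a 1,3-dipolar cycloaddition of a nitrone to an alkyne.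

Before I plan anything around this step, I want to know what kind of number its barrier is. How high does the saddle point stand above the two starting molecules? How much of that figure depends on the kind of energy quoted? And where does the step end up?

One convention comes first: unless the sentence names something else, read every energy as electronic energy at ωB97M-V/def2-TZVP on geometries from B3LYP-D3(BJ)/def2-SVP in the gas phase and every barrier as measured from the separated molecules. The calculation puts the saddle point at a barrier of 13.6 kcal/mol above the separated molecules, in electronic energy at ωB97M-V/def2-TZVP//B3LYP-D3(BJ)/def2-SVP in the gas phase. That is the bare figure, and each kind of energy below starts from it.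

With zero-point energy counted, the same saddle point carries a barrier of 14.5 kcal/mol above the separated molecules, in electronic energy with zero-point energy at ωB97M-V/def2-TZVP//B3LYP-D3(BJ)/def2-SVP in the gas phase.

The enthalpy of activation is the heat content of the saddle point minus that of the separated molecules at the same temperature, with the thermal energy of both included. For this step the computed value is a barrier of 14.0 kcal/mol above the separated molecules, in enthalpy at ωB97M-V/def2-TZVP//B3LYP-D3(BJ)/def2-SVP in the gas phase.

Free energy is the next kind, and here the saddle point stands at a barrier of 26.8 kcal/mol above the separated molecules, in free energy (harmonic, 1 atm) at ωB97M-V/def2-TZVP//B3LYP-D3(BJ)/def2-SVP in the gas phase. Put as a shift, the barrier, counted from the separated molecules, rises by 13.2 kcal/mol when free energy (harmonic, 1 atm) takes the place of electronic energy at B3LYP-D3(BJ)/def2-SVP in the gas phase.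

The handling of the low vibrational modes is another choice, and the alternative treatment gives a barrier of 27.9 kcal/mol above the separated molecules, in free energy (low modes after Grimme, 1 atm) at ωB97M-V/def2-TZVP//B3LYP-D3(BJ)/def2-SVP in the gas phase.

The standard state is the remaining choice. With that changed, the harmonic treatment gives a barrier of 24.9 kcal/mol above the separated molecules, in free energy (harmonic, 1 M) at ωB97M-V/def2-TZVP//B3LYP-D3(BJ)/def2-SVP in the gas phase. The low-mode treatment, on the same standard state, gives a barrier of 26.0 kcal/mol above the separated molecules, in free energy (low modes after Grimme, 1 M) at ωB97M-V/def2-TZVP//B3LYP-D3(BJ)/def2-SVP in the gas phase.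

Now for where the step leads. The step closes with a reaction energy of -43.9 kcal/mol between the minima at the two ends of the path, in electronic energy at B3LYP-D3(BJ)/def2-SVP in the gas phase. The same step carries a reaction energy of -46.2 kcal/mol between the minima at the two ends of the path, in electronic energy at ωB97M-V/def2-TZVP//B3LYP-D3(BJ)/def2-SVP in the gas phase.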